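The bonds to make: starting from `CC[C:6]#[N+:2][CH2-:3]` and `CS[C:5]#[CH:9]`, C6 and C3 each have to join one of the two alkyne carbons, C5 or C9. C6 carries the ethyl group, C3 is the methylene end, and N2 links the two. On the alkyne, C5 carries the methylthio group and C9 carries a hydrogen. Nothing is drawn as breaking on either path.

That leaves two ways to pair the atoms. One is the substituted carbon at unsubstituted carbon path, `CC[C:6]#[N+:2][CH2-:3].CS[C:5]#[CH:9]>>CC[C:6]1=[N:2][CH2:3][C:5](SC)=[CH:9]1`, where C6-C9 forms and C3-C5 forms. The other is the substituted carbon at substituted carbon path, `CC[C:6]#[N+:2][CH2-:3].CS[C:5]#[CH:9]>>CC[C:6]1=[N:2][CH2:3][CH:9]=[C:5]1SC`, where C6-C5 forms and C3-C9 forms. Each product has a five-membered ring with one nitrogen in it. In both products C5-C9 is a double bond in the ring, where the alkyne has a triple bond, and N2-C6 likewise drops from a triple to a double bond. The two products differ in the neighbours of C5: in `CC[C:6]1=[N:2][CH2:3][C:5](SC)=[CH:9]1` C5 is bonded to C3, and in `CC[C:6]1=[N:2][CH2:3][CH:9]=[C:5]1SC` C5 is bonded to C6.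

Open questions for these notes. At each transition state, how do the two forming bonds compare in length? What barrier does each path have? And in what do the two transition states differ, atom by atom?

One note for later: the bond orders are of Wiberg's kind, in the IAO basis and the charges are IAO charges, at B3LYP-D3(BJ)/def2-SVP.

Now the pairing of C6 with C9 and C3 with C5. In the optimised structure, C6-C9 at the transition state of the substituted carbon at unsubstituted carbon path, 2.39 Å, is shorter than C3-C5, 2.68 Å. Then the pairing of C6 with C5 and C3 with C9. In the calculation, C6-C5 at the transition state of the substituted carbon at substituted carbon path, 2.49 Å, and C3-C9, 2.49 Å, are about the same.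

Now the energies. Here the level is ωB97M-V/def2-TZVP//B3LYP-D3(BJ)/def2-SVP in the gas phase, energies are told in electronic energy and a barrier is measured from the separated molecules, save where something else is named. Coming to the barriers themselves, the barrier in electronic energy above the separated molecules at ωB97M-V/def2-TZVP//B3LYP-D3(BJ)/def2-SVP in the gas phase on the substituted carbon at substituted carbon path, 3.8 kcal/mol, and that on the substituted carbon at unsubstituted carbon path, 4.6 kcal/mol, are about the same. Put as a gap, the barrier in electronic energy above the separated molecules at ωB97M-V/def2-TZVP//B3LYP-D3(BJ)/def2-SVP in the gas phase of the substituted carbon at unsubstituted carbon path and that of the substituted carbon at substituted carbon path lie 0.8 kcal/mol apart, which counts as about the same. For the verdict on the fork, the substituted carbon at substituted carbon path and the substituted carbon at unsubstituted carbon path lie too close to name a winner. Next, the two products against the starting molecules: the reaction energy in electronic energy between the separate, relaxed molecules of the two sides at ωB97M-V/def2-TZVP//B3LYP-D3(BJ)/def2-SVP in the gas phase on the substituted carbon at substituted carbon path, -99.2 kcal/mol, and that on the substituted carbon at unsubstituted carbon path, -100.1 kcal/mol, are about the same.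

Back to the transition states, one question at a time. How far along is each path at this point? The transition state is early in both paths. What about the charges on the two carbons of `[CH2-:3][N+:2]#[C:6]CC` that take part, C6 and C3? The two paths are about the same in the charge on C6 and the charge on C3, all at the transition state. The alkyne carbons are the atoms that swap partners across the fork, so they are the ones to look at next. On the pairing of C6 with C9 the calculation has -0.26 e on C9 at the transition state of the substituted carbon at unsubstituted carbon path and -0.25 e on C5. On the pairing of C6 with C5, the same two atoms carry -0.22 e on C5 at the transition state of the substituted carbon at substituted carbon path and -0.28 e on C9.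

One more pair of barriers for these notes: the barrier in electronic energy above the separated molecules at B3LYP-D3(BJ)/def2-SVP in the gas phase on the substituted carbon at substituted carbon path, 1.2 kcal/mol, and that on the substituted carbon at unsubstituted carbon path, 1.6 kcal/mol, are about the same.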